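Look at what sits on the reacting atoms in `CCOC(=O)[C:7]#[N+:6][O-:5].CO[C:9]#[CH:2]>>CCOC(=O)[c:7]1[n:6][o:5][cH:2][c:9]1OC`: on the left an ethyl ester group is bonded directly to C7, and on the alkyne side a methoxy group is bonded directly to C9, while C2 carries one hydrogen.

As drawn, from left to right, this step is a 1,3-dipolar cycloaddition of a nitrile oxide to an alkyne.

The nitrile oxide `CCOC(=O)[C:7]#[N+:6][O-:5]` is drawn as a chain of three atoms, C7, N6 and O5, with a triple bond from C7 to N6, a positive formal charge on N6 and a negative one on O5. The alkyne `CO[C:9]#[CH:2]` has its triple bond between C9 and C2, with the methoxy oxygen on one end and the terminal hydrogen on the other. The product `CCOC(=O)[c:7]1[n:6][o:5][cH:2][c:9]1OC` is a five-membered ring with the atom sequence C7, N6, O5, C2, C9, and it carries no formal charge. Two new bonds close that ring: C7-C9 joins the nitrile oxide carbon to the methoxy-bearing carbon, and O5-C2 joins the oxygen to the hydrogen-bearing carbon. No bond is drawn as broken. C7-N6 and C9-C2 are triple bonds on the reactant side and ring bonds on the product side. The ester group and the methoxy group stand on neighbouring ring atoms, and the hydrogen on C2 stands next to the ring oxygen.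

The energies are electronic, in the gas phase; a reaction energy is the difference between the separate, relaxed molecules of the two sides; one set of geometries, optimised at B3LYP-D3(BJ)/def2-SVP, serves both levels. This step's reaction energy is -79.3 kcal/mol at B3LYP/def2-SVP and -84.7 kcal/mol at B3LYP-D3(BJ)/def2-SVP; that is a shift of -5.4 kcal/mol. For this class (231 counted steps), the median shift is -7.0 kcal/mol and eight of ten fall between -8.5 kcal/mol and -5.4 kcal/mol; this step, one of those counted, lies at the upper end of that span. With a further step of this class in hand, the class's rule gives its reaction energy at B3LYP-D3(BJ)/def2-SVP as the one at B3LYP/def2-SVP less 7.0 kcal/mol, allowing 1.6 kcal/mol, as far as that span reaches from the median; the margin is on the shift between the two levels alone, not on how accurate either level is. On this step: -79.3 kcal/mol less 7.0 kcal/mol gives -86.3 kcal/mol; at B3LYP-D3(BJ)/def2-SVP the calculation gives -84.7 kcal/mol; 1.6 kcal/mol apart, inside the margin.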